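I start with what the forecaster could see. It had the two structures, the list of bonds that change, the method and the medium. It had no energy, no length and no bond order from any calculation. I put myself in that seat.

The reactant is `C=C[C:5](N)([C-:7]=[NH2+:4])[C:1](=C)O`. I read it atom by atom. C5 is a quaternary carbon. It bears a vinyl group, an amino group, C7 and C1. C7 carries a formal negative charge and is drawn with a double bond to N4, which carries the formal positive charge. C1 bears a hydroxyl group and a terminal methylene group. The product is `C=C/[C:5](N)=[C:7](/[C:1](=C)O)[NH2:4]`. Now C1 hangs on C7. So C7-C1 forms and C1-C5 breaks. C7-C5 rises to a double bond. C7-N4 drops to a single bond. The formal charges are gone. One carbon group has moved from one carbon to its neighbour. C1, C5 and C7 are the three atoms involved, so the transition state is a ring of three atoms.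

Now the forecaster's line of thought. The forecaster reasoned that removing the separated charges and gaining a neutral conjugated product should release a great deal of energy. It reasoned that such a release would put the transition state early on the path. The migrating group would then be short of the midpoint of its crossing. The forecaster pictured a bridged arrangement with C1 partly bonded to both C5 and C7. The forecaster thought that the unsaturated migrating carbon could take up the new bond from C7 like an intramolecular addition, and that this should make the crossing easier than for a saturated group. The forecaster argued that the amino group on C5 would steady the positive character growing there as the old bond stretches. From this push and pull it expected an easy climb. For the geometry it expected the breaking bond to be only moderately stretched, and it expected the forming bond to be still long.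

I move on to the calculation, geometry first. It places C1-C5 at 1.53 Å at the reactant end of the path. That is the bond to be given up. At the saddle point it finds C7-C1 at 1.75 Å and C1-C5 at 1.76 Å at the transition state. The new bond ends with C7-C1 at 1.47 Å at the product end of the path. The saddle point has a single imaginary frequency of 530i cm-1. In that motion C7-C1 makes up 66% of the stretching of the two forming and breaking bonds in the imaginary mode.

Next I ask how much bonding C1 has on either side. A word on definitions: bond orders are Wiberg bond orders in the IAO basis and charges are IAO charges, at B3LYP-D3(BJ)/def2-SVP. The calculation gives a C7-C1 bond order of 0.55 at the transition state and a C1-C5 bond order of 0.58. For the two bonds that flank C7 it gives a C7-N4 bond order of 1.32 and a C7-C5 bond order of 1.15. As a measure of position, on average the two forming and breaking bonds stand at 45% of their change in bond order. As for the course of the path, along the path the bonds change in one stage.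

What about charge on the ring atoms? The calculation puts 0.10 e on C5 at the reactant end of the path. At the saddle point it puts 0.15 e on C5 at the transition state, with -0.14 e on C7.

Now the energies. The convention comes once: what follows is electronic energy at ωB97M-V/def2-TZVP on geometries from B3LYP-D3(BJ)/def2-SVP in the gas phase wherever nothing else is named, with each barrier counted from the minimum at the reactant end of the path. Across the whole step the calculation gives a reaction energy of -35.5 kcal/mol in electronic energy between the minima at the two ends of the path at ωB97M-V/def2-TZVP//B3LYP-D3(BJ)/def2-SVP in the gas phase. For the climb it gives a barrier of 29.7 kcal/mol in electronic energy above the minimum at the reactant end of the path at ωB97M-V/def2-TZVP//B3LYP-D3(BJ)/def2-SVP in the gas phase.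

I go through the verdicts item by item. On the forming bond: the blind forecast of 2.05 Å for C7-C1 at the transition state came out 0.30 Å too long. On the breaking bond: the forecast of 1.85 Å for C1-C5 came out 0.09 Å too long, which counts as a hit. On the place of the saddle point along the path: the blind forecast that the transition state would be early does not hold: the transition state is central. On the height of the climb: the blind forecast of 15.0 kcal/mol for the barrier in electronic energy above the minimum at the reactant end of the path at ωB97M-V/def2-TZVP//B3LYP-D3(BJ)/def2-SVP in the gas phase came out 14.7 kcal/mol too low.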